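A: How high is the barrier for `C[C:8](C)=[N+:9](c1ccc(Br)cc1)[BH3-:5]>>C[CH:8](C)[N:9](c1ccc(Br)cc1)[BH2:5]`, and how far does that number differ from one level of theory to the next?

B: Start with the bonds that have to change. H5-C8 forms and B5-H5 breaks, so H5 leaves B5 and ends up on C8. C8-N9, drawn double on the left, drops to a single bond. The formal charges on N9 and B5 stand on the left and are gone on the right. B5 carries H5 and two more hydrogens on the left, and those two on the right. C8 carries two methyl groups on both sides of the arrow, and N9 keeps its bromophenyl ring.

The step drawn here, read from left to right, is a hydride shift from boron to carbon in the Lewis adduct of a borane and an imine. The step starts from the Lewis adduct of the borane and the imine, and the B-N bond stays; the saddle point and the path are computed here for that adduct alone, in the gas phase.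

The saddle point and the minima on both sides were optimised at B3LYP-D3(BJ)/def2-SVP, and every other level here is a single point on those geometries. That leaves three open questions. What does taking away the dispersion term do to the barrier? What does the single point at PBE0-D3(BJ)/def2-TZVP do to it? And how high is the barrier at each level?

For all that comes next, unless something else is named, an energy here is an electronic energy at B3LYP-D3(BJ)/def2-SVP in the gas phase and a barrier is counted from the reactant at its lowest located minimum. Take the shifts before the barriers, beginning with the dispersion term: at B3LYP-D3(BJ)/def2-SVP, in electronic energy, the D3(BJ) dispersion term moves the barrier, counted from the reactant at its lowest located minimum, by 0.2 kcal/mol: the two values count as about the same. Next comes the second single-point level: with B3LYP-D3(BJ)/def2-SVP as the reference, PBE0-D3(BJ)/def2-TZVP//B3LYP-D3(BJ)/def2-SVP gives a barrier, counted from the reactant at its lowest located minimum, that is 1.6 kcal/mol lower, in electronic energy in the gas phase.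

Now for the climb itself, from the reactant to the saddle point. In the calculation, the barrier in electronic energy above the reactant at its lowest located minimum in the gas phase, always with the saddle point and the minima on both sides as optimised at B3LYP-D3(BJ)/def2-SVP, comes to 25.3 kcal/mol at B3LYP-D3(BJ)/def2-SVP, 25.5 kcal/mol at B3LYP/def2-SVP and 23.7 kcal/mol at PBE0-D3(BJ)/def2-TZVP.

The product end of the path has its own numbers, in the same order of levels. The step from reactant to product carries a reaction energy of -24.3 kcal/mol in electronic energy between the reactant and the product, each at its lowest located minimum at B3LYP-D3(BJ)/def2-SVP in the gas phase. The first single-point level gives a reaction energy of -23.9 kcal/mol in electronic energy between the reactant and the product, each at its lowest located minimum at B3LYP/def2-SVP//B3LYP-D3(BJ)/def2-SVP in the gas phase. The second gives a reaction energy of -22.9 kcal/mol in electronic energy between the reactant and the product, each at its lowest located minimum at PBE0-D3(BJ)/def2-TZVP//B3LYP-D3(BJ)/def2-SVP in the gas phase.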